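As drawn, `CO/[CH:7]=[CH:9]/[CH:8]=[CH2:2]` carries a methoxy group on C7, and its other terminus, C2, is an unsubstituted methylene end. In `C=C[CH:1]=[O:6]` the carbonyl carbon C1 bears a vinyl group and is doubly bonded to O6. The product `C=C[C@H:1]1[C@H:7](OC)[CH:9]=[CH:8][CH2:2][O:6]1` is a six-membered ring containing one oxygen. C7-C1 forms and C2-O6 forms. C9-C8 rises to a double bond, while C7-C9, C8-C2 and C1-O6 each drop to a single bond. At the saddle point the reacting atoms make a ring of six atoms, in the exo arrangement.

The forecaster reasoned that the methoxy group should push electron density into its partner and pair it well with the acrolein. It reasoned that the donor-bearing carbon would bond to the carbonyl carbon, and that the methylene end would go to oxygen. On this pairing the forecaster expected a climb typical of activated cycloadditions of this family. For the energy balance the forecaster argued that two pi bonds would be traded for two sigma bonds, and it thought that lost conjugation on both partners should take back part of the gain.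

A convention is needed now: energies are given in electronic energy at ωB97M-V/def2-TZVP//B3LYP-D3(BJ)/def2-SVP in the gas phase, unless something else is named, and a barrier is counted from the separated molecules. For this saddle point the calculation gives a barrier of 32.1 kcal/mol in electronic energy above the separated molecules at ωB97M-V/def2-TZVP//B3LYP-D3(BJ)/def2-SVP in the gas phase. Concerning the height of the climb, the blind forecast of 18.0 kcal/mol for the barrier in electronic energy above the separated molecules at ωB97M-V/def2-TZVP//B3LYP-D3(BJ)/def2-SVP in the gas phase lies 14.1 kcal/mol under the calculated value. Across the whole step the computed balance is a reaction energy in electronic energy between the separate, relaxed molecules of the two sides at ωB97M-V/def2-TZVP//B3LYP-D3(BJ)/def2-SVP in the gas phase that comes to -18.0 kcal/mol. The blind forecast of -22.0 kcal/mol for the reaction energy in electronic energy between the separate, relaxed molecules of the two sides at ωB97M-V/def2-TZVP//B3LYP-D3(BJ)/def2-SVP in the gas phase lies 4.0 kcal/mol under the calculated value.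

The same saddle point can be quoted in other kinds of energy. To begin with the vibrational ground level, going from electronic energy to electronic energy with zero-point energy at B3LYP-D3(BJ)/def2-SVP in the gas phase raises the barrier, counted from the separated molecules, by 1.7 kcal/mol. With thermal terms included, going from electronic energy to enthalpy at B3LYP-D3(BJ)/def2-SVP in the gas phase moves the barrier, counted from the separated molecules, by 0.7 kcal/mol, which counts as about the same. The harmonic treatment then yields a barrier of 46.8 kcal/mol in free energy (harmonic, 1 atm) above the separated molecules at ωB97M-V/def2-TZVP//B3LYP-D3(BJ)/def2-SVP in the gas phase. When the low modes are handled after Grimme, the result is a barrier of 47.3 kcal/mol in free energy (low modes after Grimme, 1 atm) above the separated molecules at ωB97M-V/def2-TZVP//B3LYP-D3(BJ)/def2-SVP in the gas phase. The standard state of a free energy names the reference concentration or pressure assigned to every species, and for dissolved species the customary choice is one mole per litre. With that reference and harmonic modes one obtains a barrier of 44.9 kcal/mol in free energy (harmonic, 1 M) above the separated molecules at ωB97M-V/def2-TZVP//B3LYP-D3(BJ)/def2-SVP in the gas phase. Combining both choices leaves a barrier of 45.4 kcal/mol in free energy (low modes after Grimme, 1 M) above the separated molecules at ωB97M-V/def2-TZVP//B3LYP-D3(BJ)/def2-SVP in the gas phase.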